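`O=[C:4]1[CH2:6][C@:3](C2CCCC2)(C(F)(F)F)[O:7]1`

This discussion keeps to what the drawn structures and one calculated path can show. On C3 sit two groups, a cyclopentyl group and a trifluoromethyl group, and C3 carries no hydrogen. Next to it stands C6, a methylene end with its two hydrogens. C4 carries the carbonyl oxygen outside the ring, and O7 links C4 back to C3. The reactant as drawn holds a four-membered ring, and the drawing fixes the configuration at C3. The whole step is written as `O=[C:4]1[CH2:6][C@:3](C2CCCC2)(C(F)(F)F)[O:7]1>>O=[C:4]=[O:7].FC(F)(F)[C:3](C1CCCC1)=[CH2:6]`.

As drawn, from left to right, this step is a loss of carbon dioxide from a beta-lactone ([2+2] cycloreversion to an alkene).

Two ring bonds break, C6-C4 and C3-O7. C6-C3 rises to a double bond, which is the double bond of the alkene on the right. O7-C4 rises to a double bond as well, and C4 then carries two doubly bound oxygens. The atoms of the ring thus part in pairs: C3 and C6 stay in the alkene, while C4 and O7 leave as carbon dioxide. The cyclopentyl and trifluoromethyl groups stay on C3, and none of their own bonds stands among those that change. The alkene on the right has no stereocentre at C3.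

What should happen, judging from these structures alone? The forecaster reasoned that the trifluoromethyl group would oppose positive charge at C3. The forecaster argued that the carbon-oxygen bond of the ring would remain the weaker of the two bonds that break. The forecaster expected C3-O7 to break earlier and C6-C4 to follow as the carbonyl carbon straightened toward carbon dioxide. The forecaster pictured both bonds going in a single transition state, and it thought that the path would run in one stage. The forecaster judged that this transition state would be central. The forecaster reasoned that the trifluoromethyl group would add to the barrier.

The questions for the path are then where its transition state lies, how high that point stands, and how the two breaking ring bonds relate to one another. Two conventions are needed before any of this can be answered. The level is B3LYP-D3(BJ)/def2-SVP in the gas phase and the energies are given in electronic energy, unless something else is named; a barrier is counted from the minimum at the reactant end of the path. By bond order is meant the Wiberg bond order in the IAO basis, by charge the IAO charge.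

The path can now be followed from the reactant end, with the eye on the two ring bonds that break. Which lengths and bond orders do they have on the climb? 26% into the stretch of the path in which the bonds change, the electronic energy at B3LYP-D3(BJ)/def2-SVP in the gas phase stands at 24.7 kcal/mol above the minimum at the reactant end of the path; C6-C4 is 1.57 Å long (bond order 0.88), C3-O7 is 1.91 Å long (0.63).

The next thing to look for is the top of the climb. Where along the stretch does it come? The transition state comes at 57% of the stretch of the path in which the bonds change. As to its location, the blind forecast that the transition state would be central does not hold: judged by how far the bond changes have come, the transition state is late.

How high does that saddle point stand? The climb comes out as a 39.0 kcal/mol barrier in electronic energy above the minimum at the reactant end of the path at B3LYP-D3(BJ)/def2-SVP in the gas phase. The second figure for the same saddle point is a 44.6 kcal/mol barrier in electronic energy above the minimum at the reactant end of the path at ωB97M-V/def2-TZVP//B3LYP-D3(BJ)/def2-SVP in the gas phase. For the height, the blind forecast of 40.0 kcal/mol for the barrier in electronic energy above the minimum at the reactant end of the path at B3LYP-D3(BJ)/def2-SVP in the gas phase was 1.0 kcal/mol too high, which counts as a hit.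

Do the two ring bonds change together or one after the other? The saddle point is the place to look at them side by side. At the transition state, C3-O7 is further along than C6-C4. Over the whole stretch, each bond can also be placed by the point at which its change is part done: C3-O7 reaches half of its change at 41% of the stretch of the path in which the bonds change, and C6-C4 reaches half of its change at 60% of that stretch. On the sequence of these two bonds, the blind forecast that C3-O7 would change before C6-C4 along the path has the numbers leaning in its favour: they put C3-O7 ahead, though not by enough on every measure for a firm call.

The shape of the profile is the remaining matter. The forecast that the path would run in one stage holds: the path runs in one stage.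

What remains of the two ring bonds on the far side of the saddle point? 96% into the stretch of the path in which the bonds change, the electronic energy at B3LYP-D3(BJ)/def2-SVP in the gas phase stands at 16.4 kcal/mol above the minimum at the reactant end of the path; C6-C4 is 2.21 Å long (bond order 0.10), C3-O7 is 2.33 Å long (0.02). The point at 96% of that stretch is not the path's end: its energy stands 28.7 kcal/mol above the minimum at the product end of the path. The step has a reaction energy in electronic energy between the minima at the two ends of the path at B3LYP-D3(BJ)/def2-SVP in the gas phase that comes to -12.3 kcal/mol.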